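`C[C:5](=[O:6])[C@@H:9](c1ccco1)[SiH:4](C)C>>C/[C:5]([O:6][SiH:4](C)C)=[CH:9]\c1ccco1`

`C[C:5](=[O:6])[C@H:9](c1ccccn1)[SiH:4](C)C>>C/[C:5]([O:6][SiH:4](C)C)=[CH:9]\c1ccccn1`

Each of the two reactions drawn here, read from left to right, is a 1,3-shift of a silyl group from carbon to oxygen.

The 2-furyl member carries a furan ring on C9 and the 2-pyridyl member a pyridine ring on C9, and that is the single change between the two structures. Each starting molecule is a methyl ketone: C5 is the carbonyl carbon, O6 is its oxygen, and C5 bears a methyl group and is bonded to C9. C9 holds four groups: a hydrogen, the ring, C5 and the silicon atom Si4. Si4 carries two methyl groups and a hydrogen of its own. The furan is a five-membered ring with one oxygen, the pyridine a six-membered ring with one nitrogen, and in each the heteroatom stands next to the ring carbon that makes the link to the rest of the molecule. In both members, Si4-O6 forms and Si4-C9 breaks. C9-C5 rises to a double bond, and C5-O6 drops to a single bond. The changed group sits directly on C9, the atom where Si4-C9 breaks, and next to C5. The products are silyl enol ethers, with the dimethylsilyl group on O6 and with the ring and one hydrogen left on C9.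

A gap is called only where it is larger than 1.0 kcal/mol; the level and the medium stay the same throughout: B3LYP-D3(BJ)/def2-SVP, in the gas phase; no structure is optimised anew for the other kind of energy: geometries and harmonic frequencies are those of B3LYP-D3(BJ)/def2-SVP; a barrier means, for both members, the height above the reactant at its lowest located minimum; 298.15 K and 1 atm, ideal gas, are the conditions of the free energies.

In electronic energy one finds a barrier of 29.3 kcal/mol for the 2-furyl member and of 27.0 kcal/mol for the 2-pyridyl member; the gap is 2.3 kcal/mol, and the lower barrier is the 2-pyridyl member's.

In free energy the barrier is 28.6 kcal/mol for the 2-furyl member and 26.3 kcal/mol for the 2-pyridyl member: the 2-pyridyl member has the lower barrier, by 2.3 kcal/mol.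

Between electronic energy and free energy the two barriers move by -0.7 kcal/mol (the 2-furyl member) and -0.7 kcal/mol (the 2-pyridyl member); the gap, the 2-pyridyl member's barrier less the 2-furyl member's, stays at -2.3 kcal/mol: unchanged to the tenth.

Over 196 counted pairs, made of 185 reactions of this class, 0.4 kcal/mol is the median size of a barrier's move and 0.5 kcal/mol that of a gap's; eight of ten gaps move by 0.9 kcal/mol or less; 127 of the pairs have a gap that is called in electronic energy: in free energy the order is kept in 105 of these, turned round in none and too close to call in 22; the count takes in this pair too.

When a further pair of the class is taken up, what the gap is in electronic energy serves as the estimate in free energy, and eight of ten stay within 0.9 kcal/mol of that; a barrier's own median move, 0.4 kcal/mol, does not exceed a gap's 0.5 kcal/mol; what is counted is what the change of the kind of energy does to a pair's gap, not the error of the harmonic treatment.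

Worked on this pair: a move of 0.0 kcal/mol, within the allowance of 0.9 kcal/mol; the 2-pyridyl member has the lower barrier in electronic energy and in free energy alike: the order holds.

How often such an estimate holds was counted on some computed cases of the class; for further cases it may hold less often.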